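`O=[C:6]1[CH:4]=[C:9](c2ccccc2)[C@H:8]1C(F)(F)F>>O=[C:6]=[CH:4]/[C:9](c1ccccc1)=[CH:8]/C(F)(F)F`

`O=[C:6]1[CH:4]=[C:9](c2ccccc2)[C@H:8]1Cl>>O=[C:6]=[CH:4]/[C:9](c1ccccc1)=[CH:8]/Cl`

The pair shown is made of two reactions of a single class: from left to right as drawn, an electrocyclic ring opening of a cyclobutenone to a vinylketene each time.

One group separates the two structures: the trifluoromethyl member carries a trifluoromethyl group where the chloro member carries a chlorine atom. The left-hand side of each reaction is a single molecule, a four-membered carbon ring holding a ketone, one ring double bond and a phenyl group. In the labelled drawing the ketone carbon is C6, bonded to the oxygen, to C4 and to C8. C4 bears one hydrogen and is double-bonded to C9. C9 bears the phenyl group and is bonded to C8, which bears one hydrogen and the changed group.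

The right-hand side is again a single molecule with the same atoms, now an open chain running from the oxygen through C6, C4 and C9 to C8. The bond changes are the same for both members. C6-C8 breaks. C6-C4 rises to a double bond, C9-C8 rises to a double bond, and C4-C9 drops to a single bond. Every bond of the right-hand side joins two atoms already bonded on the left-hand side.

The changed group sits directly on C8 on both sides, attached through the carbon of the trifluoromethyl group in the trifluoromethyl member and through chlorine in the chloro member. On the left-hand side C8 is one of the two atoms of the broken bond. On the right-hand side C8 is the end carbon of the chain, in the double bond to C9.

The four numbers rest on the structures optimised at B3LYP-D3(BJ)/def2-SVP, on which the harmonic frequencies are computed at the same level; a difference of 1.0 kcal/mol or less is too close to call; above that, the lower reaction energy is the more negative or less positive one; the reaction energies compared come from the single level B3LYP-D3(BJ)/def2-SVP, for the gas phase; one definition serves both members: right-hand side less left-hand side, taken between the reactant and the product, each at its lowest located minimum; each free energy is that of ideal gases at 1 atm and 298.15 K.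

Taken in electronic energy, the reaction energy is 4.1 kcal/mol in the trifluoromethyl member's case and 1.7 kcal/mol in the chloro member's, so that the chloro member lies 2.4 kcal/mol lower.

In free energy the trifluoromethyl member shows a reaction energy of 2.2 kcal/mol, the chloro member one of -0.1 kcal/mol; the chloro member's reaction energy is the lower of the two, by 2.3 kcal/mol.

The chloro member's reaction energy less the trifluoromethyl member's equals the energy of an exchange on paper, in which the chloro member's reaction runs forwards and the trifluoromethyl member's backwards.

On going from electronic energy to free energy the reaction energy of the trifluoromethyl member shifts by -1.9 kcal/mol, the one of the chloro member by -1.8 kcal/mol; the difference was -2.4 kcal/mol and becomes -2.3 kcal/mol: a change of 0.1 kcal/mol.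

The count for this class covers 275 pairs built from 256 reactions: signs aside, the median is 2.0 kcal/mol for a reaction energy's shift and 0.5 kcal/mol for a difference's change, and 1.0 kcal/mol bounds the change in eight pairs out of ten; 198 pairs can be ranked in electronic energy, and in free energy the ranking is unchanged in 188, reversed in none and lost, as too close, in 10; this pair is part of that count.

Given a further pair from this class, no correction is applied: the difference in electronic energy is taken over in free energy, and eight times out of ten that misses by 1.0 kcal/mol or less; the lower member stays the lower in 188 of 198 pairs that can be ranked; one reaction energy alone shifts by 2.0 kcal/mol in the median, at least double the 0.5 kcal/mol of a difference; the 1.0 kcal/mol reflects how the differences scatter, not how accurate the harmonic treatment is.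

For this pair the rule is off by 0.1 kcal/mol, a miss within the 1.0 kcal/mol that covers eight pairs in ten; the ranking is the same both times: the chloro member lies lower in electronic energy and in free energy.

How often such an estimate holds was counted on some computed cases of the class; for further cases it may hold less often.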